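Which way round does this nitrile oxide add across the methylthio alkyne, and how high is the barrier each way?

Good question; begin with the two molecules as drawn, `N#Cc1cccc([C:7]#[N+:6][O-:9])c1` and `CS[C:5]#[C:1]C`. In the nitrile oxide, C7 carries an aryl ring with a cyano group on it, C7 is joined to N6, and N6 carries O9. So the reacting ends of this molecule are C7 and O9, with N6 between them. In the alkyne, C5 carries the methylthio group, C1 carries a methyl group, and a triple bond joins C5 and C1. Each end of the alkyne thus bears one substituent, and the two substituents differ.

Now the fork. Both paths join these two molecules into a ring of five atoms, and two bonds form in each. They differ in which alkyne carbon goes to which end. On the methylthio-bearing carbon at oxygen path, drawn as `N#Cc1cccc([C:7]#[N+:6][O-:9])c1.CS[C:5]#[C:1]C>>CS[c:5]1[o:9][n:6][c:7](-c2cccc(C#N)c2)[c:1]1C`, C7-C1 and O9-C5 form, and the product is `CS[c:5]1[o:9][n:6][c:7](-c2cccc(C#N)c2)[c:1]1C`. On the methylthio-bearing carbon at carbon path, C7-C5 and O9-C1 form, and the product is `CS[c:5]1[c:7](-c2cccc(C#N)c2)[n:6][o:9][c:1]1C`. In both products C7-N6, N6-O9 and C1-C5 remain as ring bonds.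

What would one expect from these structures alone? The forecaster reasoned that the cyano-bearing aryl ring would pull density from the nitrile oxide and sharpen its polarization, with C7 as the electrophilic end and O9 as the nucleophilic end. The forecaster reasoned that the methylthio group would push density onto C1 and leave C5 the electron-poorer carbon. The methyl group on C1 should be too weak a donor to reverse that picture. The forecaster expected that joining C1 to C7 and C5 to O9 would be the better match, and that the methylthio-bearing carbon at oxygen path would have the lower barrier. The forecaster thought that sulfur would be a softer and weaker donor than oxygen or nitrogen, and that this would limit the gap between the paths.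

Unless something else is named, barriers are counted from the separated molecules and given in electronic energy, in the gas phase, at ωB97M-V/def2-TZVP//B3LYP-D3(BJ)/def2-SVP. The blind forecast that the methylthio-bearing carbon at oxygen path would have the lower barrier does not hold: the barrier in electronic energy above the separated molecules at ωB97M-V/def2-TZVP//B3LYP-D3(BJ)/def2-SVP in the gas phase on the methylthio-bearing carbon at carbon path, 13.6 kcal/mol, is lower than that on the methylthio-bearing carbon at oxygen path, 18.6 kcal/mol. As to the size of the gap, the blind forecast of 2.5 kcal/mol for the gap by which the methylthio-bearing carbon at oxygen path would lie below the other, both barriers taken in electronic energy above the separated molecules at ωB97M-V/def2-TZVP//B3LYP-D3(BJ)/def2-SVP in the gas phase, came out 7.5 kcal/mol too large.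

With both barriers in view, follow each path to its transition state, where the reacting atoms form a ring of five atoms. By bond order is meant the Wiberg bond order in the IAO basis, by charge the IAO charge, at B3LYP-D3(BJ)/def2-SVP. The transition state is early in both paths. C7-C1 has made 33% of its change in bond order at the transition state of the methylthio-bearing carbon at oxygen path, while O9-C5 has made 9% of its change in bond order. At the transition state of the methylthio-bearing carbon at oxygen path, C7-C1 is further along than O9-C5. On the other path, C7-C5 has made 21% of its change in bond order at the transition state of the methylthio-bearing carbon at carbon path, and O9-C1 has made 17% of its change in bond order.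

That brings us to the verdict on the pair. The methylthio-bearing carbon at carbon path is favoured over the methylthio-bearing carbon at oxygen path, of the paths computed. In the calculation, the barrier in electronic energy above the separated molecules at ωB97M-V/def2-TZVP//B3LYP-D3(BJ)/def2-SVP in the gas phase of the methylthio-bearing carbon at carbon path lies 5.0 kcal/mol below that of the methylthio-bearing carbon at oxygen path. This verdict belongs to the level named beside it, and the levels tried divide on the winner. Beside it stands a second pair of barriers, where the barrier in electronic energy above the separated molecules at B3LYP-D3(BJ)/def2-SVP in the gas phase on the methylthio-bearing carbon at oxygen path, 9.8 kcal/mol, and that on the methylthio-bearing carbon at carbon path, 9.7 kcal/mol, are about the same. The products come next. Here the reaction energy in electronic energy between the separate, relaxed molecules of the two sides at ωB97M-V/def2-TZVP//B3LYP-D3(BJ)/def2-SVP in the gas phase on the methylthio-bearing carbon at carbon path, -86.5 kcal/mol, is lower than that on the methylthio-bearing carbon at oxygen path, -83.5 kcal/mol.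

Finally, look at the charges on the atoms of the forming bonds, one atom at a time. At C7, the charge on C7 at the transition state of the methylthio-bearing carbon at oxygen path, 0.01 e, and that at the transition state of the methylthio-bearing carbon at carbon path, 0.03 e, are about the same. The calculation has C5 with a charge of -0.21 e at the transition state of the methylthio-bearing carbon at oxygen path and C1 with a charge of -0.04 e. On the other path the alkyne carbons show C5 with a charge of -0.26 e at the transition state of the methylthio-bearing carbon at carbon path and C1 with a charge of -0.01 e. At O9, the charge on O9 at the transition state of the methylthio-bearing carbon at oxygen path, -0.37 e, is more negative than that at the transition state of the methylthio-bearing carbon at carbon path, -0.31 e.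

Does the charge on O9 at the transition state go along with the barrier in this pair?

In this pair the lower barrier in electronic energy above the separated molecules at ωB97M-V/def2-TZVP//B3LYP-D3(BJ)/def2-SVP in the gas phase goes with the less negative charge on O9 at the transition state.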